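In `OC/[CH:7]=[CH:1]/[CH:9]=[CH:5]/CCC[CH:4]=[CH2:8]>>OC[C@H:7]1[CH2:8][C@@H:4]2CCC[C@H:5]2[CH:9]=[CH:1]1`, a hydroxymethyl group sits on C7, at one end of two conjugated double bonds. The other end of that unit, C5, bears a saturated chain of three carbons that ends at C4, and C4 is joined to the terminal methylene carbon C8. C1 and C9 carry only hydrogen. As drawn, from left to right, this step is an intramolecular Diels-Alder reaction. C5-C4 forms and C7-C8 forms in the same step; C9-C1 rises to a double bond, while C5-C9, C1-C7 and C4-C8 drop to a single bond. The product holds a five-membered ring fused to a six-membered ring. The calculated transition state has a trans ring fusion.

From these structures the forecaster reasoned that nothing activated either partner electronically. The forecaster judged the hydroxymethyl group a weak donor at best. The barrier should then be the intrinsic cost of the step plus the price of bending the short tether so that both ends of the diene reach the alkene. Torsion in the tether was expected to place the barrier above that of a simple unactivated case. The forecaster reasoned that a staggered tether in the trans arrangement would keep the barrier near the lower end of the range it had in mind. The forecaster reasoned that trading two pi bonds for two sigma bonds would release energy. Lost diene conjugation and a trans-fused five-membered ring were expected to offset part of that gain.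

What follows is electronic energy at ωB97M-V/def2-TZVP on geometries from B3LYP-D3(BJ)/def2-SVP in the gas phase, with each barrier counted from the reactant at its lowest located minimum, wherever nothing else is named. The calculation finds a 27.8 kcal/mol barrier at ωB97M-V/def2-TZVP//B3LYP-D3(BJ)/def2-SVP in the gas phase, in electronic energy, above the reactant at its lowest located minimum. The blind forecast of 27.0 kcal/mol for the barrier in electronic energy above the reactant at its lowest located minimum at ωB97M-V/def2-TZVP//B3LYP-D3(BJ)/def2-SVP in the gas phase lies 0.8 kcal/mol under the calculated value and counts as a hit. Next along the ladder of energy kinds comes a 28.7 kcal/mol barrier at ωB97M-V/def2-TZVP//B3LYP-D3(BJ)/def2-SVP in the gas phase, in electronic energy with zero-point energy, above the reactant at its lowest located minimum. The following rung holds a 27.4 kcal/mol barrier at ωB97M-V/def2-TZVP//B3LYP-D3(BJ)/def2-SVP in the gas phase, in enthalpy, above the reactant at its lowest located minimum. The rung after that holds a 31.7 kcal/mol barrier at ωB97M-V/def2-TZVP//B3LYP-D3(BJ)/def2-SVP in the gas phase, in free energy (harmonic, 1 atm), above the reactant at its lowest located minimum. A change of standard state gives a 31.7 kcal/mol barrier at ωB97M-V/def2-TZVP//B3LYP-D3(BJ)/def2-SVP in the gas phase, in free energy (harmonic, 1 M), above the reactant at its lowest located minimum. The treatment of low modes after Grimme gives each vibration an entropy between that of a harmonic oscillator and that of a free rotor, closer to the rotor the softer the vibration, while zero-point energy and enthalpy stay harmonic. That treatment yields a 30.7 kcal/mol barrier at ωB97M-V/def2-TZVP//B3LYP-D3(BJ)/def2-SVP in the gas phase, in free energy (low modes after Grimme, 1 atm), above the reactant at its lowest located minimum. At the second standard state the value is a 30.7 kcal/mol barrier at ωB97M-V/def2-TZVP//B3LYP-D3(BJ)/def2-SVP in the gas phase, in free energy (low modes after Grimme, 1 M), above the reactant at its lowest located minimum.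

The path ends with a reaction energy of -37.9 kcal/mol at ωB97M-V/def2-TZVP//B3LYP-D3(BJ)/def2-SVP in the gas phase, in electronic energy, between the minima at the two ends of the path. The calculation also records a reaction energy of -34.3 kcal/mol at B3LYP-D3(BJ)/def2-SVP in the gas phase, in electronic energy, between the minima at the two ends of the path. The step also has a reaction energy of -35.4 kcal/mol at ωB97M-V/def2-TZVP//B3LYP-D3(BJ)/def2-SVP in the gas phase, in electronic energy, between the reactant and the product, each at its lowest located minimum. The blind forecast of -36.0 kcal/mol for the reaction energy in electronic energy between the reactant and the product, each at its lowest located minimum at ωB97M-V/def2-TZVP//B3LYP-D3(BJ)/def2-SVP in the gas phase lies 0.6 kcal/mol under the calculated value and counts as a hit.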